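The bonds at stake in `C[C:8](N/[CH:7]=[CH:6]/C)=[O:5]>>C[C:8]12N[CH:7]1[CH:6](C)[O:5]2` are C8-C7 and C6-O5, which have to be made, and C7-C6 and C8-O5, which each drop to a single bond. This step is classed by the bonds that change in it: a carbon-carbon bond forms, a carbon-oxygen bond forms, a carbon-carbon double bond becomes a single bond and a carbon-oxygen double bond becomes a single bond; the other members are steps that start from one molecule, taken from a public data set and computed anew, that share this pattern. For the class it counts which bonds change and which of them share an atom, nothing else in the molecule; no member has more than 9 non-hydrogen atoms. The reactant is an open chain with no ring: a secondary amide of acetic acid whose nitrogen also carries a propenyl group, drawn trans across its double bond. C8 is the carbonyl carbon, bearing a methyl group, the amide nitrogen and O5, and O5 is bonded to C8 alone. C7 is the alkene carbon attached to that nitrogen, and it bears one hydrogen. C6 is the other alkene carbon, bearing one hydrogen and a methyl group. The nitrogen links C8 and C7 from the start, and the new bond C8-C7 closes across it. The new bond C6-O5 joins the methyl-bearing alkene carbon to the carbonyl oxygen. The product `C[CH:6]1[O:5][C:8]2(C)N[CH:7]12` is a fused bicycle: a three-membered ring holding the nitrogen and a four-membered ring holding the oxygen share one carbon-carbon bond. C8 now bears methyl, nitrogen, C7 and O5, all by single bonds, and O5 is an ether oxygen bridging C8 and C6. The geometries come from B3LYP-D3(BJ)/def2-SVP; the barriers, electronic energies in the gas phase, count from the minimum at the reactant end of the path. Between M06-2X/def2-TZVP and ωB97M-V/def2-TZVP this step's barrier moves by -2.6 kcal/mol: from 89.4 kcal/mol to 86.8 kcal/mol. Among the 118 steps of its class computed alike the median move is -1.8 kcal/mol; between -2.7 kcal/mol and -0.7 kcal/mol lie eight of ten: this step lies inside that span. For a next step computed alike expect the barrier at ωB97M-V/def2-TZVP within 1.1 kcal/mol of its barrier at M06-2X/def2-TZVP plus the class's median: it held in eight of ten or more of these steps. This step's own barriers, 89.4 kcal/mol at M06-2X/def2-TZVP and 86.8 kcal/mol at ωB97M-V/def2-TZVP, differ by 2.6 kcal/mol; with the median added the sum reads 87.6 kcal/mol and misses by 0.8 kcal/mol: within the allowance. This step is itself among the 118 steps counted.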